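Begin with what the forecaster had in front of it, and what it lacked. It saw the structures, the bonds that change, the level, the medium and the question, and it saw no number of the calculation. You are in that same seat for the next few minutes. Write the reaction down as it stood on the page: `C/[CH:10]=[CH:1]\Br.N#Cc1cccc([C:6](=[O:7])[O:2][OH:4])c1>>C[C@@H:10]1[C@H:1](Br)[O:4]1.N#Cc1cccc([C:6]([OH:7])=[O:2])c1`. As drawn, from left to right, this step is an epoxidation of an alkene by a peracid (the Prilezhaev reaction). Partner A is `C/[CH:10]=[CH:1]\Br`, which bears C1 and C10, and partner B is `N#Cc1cccc([C:6](=[O:7])[O:2][OH:4])c1`, which bears O2, O4, C6, O7 and H4.

What can you read off the drawing? A methyl group stands on C10 and a bromine on C1, and those two carbons share the double bond. A cyano group stands on the ring of partner B. The peroxy chain runs from C6 through O2 to O4, with H4 on O4, and O7 is the carbonyl oxygen on C6. Three bonds form, C10-O4, C1-O4 and H4-O7, and two break, O4-H4 and O4-O2. O4 ends up bridging the two alkene carbons, and H4 ends up on O7.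

What would somebody make of the barrier from that alone? The forecaster reasoned that the bromine on C1 would make the alkene a poorer nucleophile. It reasoned that the cyano group should weaken the O4-O2 bond and make the oxygen more electrophilic. The forecaster reasoned that these two effects would pull in opposite directions. It judged that the bromine effect would be the stronger, so the barrier should stand above that of a plain alkene with an aryl peracid.

And the transition state? The forecaster expected a stretched O4-O2 bond there. It expected H4 to stay on O4 with a slight loosening toward O7. The forecaster pictured the new carbon-oxygen bonds as far from formed. It concluded that the transition state would be central.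

Now open the calculation. Before any energy, you need the convention: what follows is electronic energy at ωB97M-V/def2-TZVP on geometries from B3LYP-D3(BJ)/def2-SVP in the gas phase, with each barrier counted from the complex of the two partners, wherever nothing else is named. Which partner pays for reaching the transition state? The electronic distortion energy of partner A at B3LYP-D3(BJ)/def2-SVP in the gas phase, 2.1 kcal/mol, is smaller than that of partner B, 27.3 kcal/mol. Which orbital pair stands closest? The gap from the HOMO of partner B to the LUMO of partner A at B3LYP-D3(BJ)/def2-SVP, 7.9 eV, is larger than the gap from the HOMO of partner A to the LUMO of partner B at B3LYP-D3(BJ)/def2-SVP, 4.2 eV. And the two ends of the path? Between them lies a reaction energy of -59.0 kcal/mol between the minima at the two ends of the path, in electronic energy at ωB97M-V/def2-TZVP//B3LYP-D3(BJ)/def2-SVP in the gas phase.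

Now the height you came for, taken level by level. The barrier in electronic energy above the complex of the two partners in the gas phase, always with the saddle point and the minima on both sides as optimised at B3LYP-D3(BJ)/def2-SVP, comes to 18.4 kcal/mol at B3LYP-D3(BJ)/def2-SVP, 17.5 kcal/mol at B3LYP/6-31G(d), 17.0 kcal/mol at B3LYP-D3(BJ)/6-31G(d), 20.8 kcal/mol at PBE0-D3(BJ)/def2-TZVP and 27.3 kcal/mol at ωB97M-V/def2-TZVP. The blind forecast of 16.0 kcal/mol for the barrier in electronic energy above the complex of the two partners at ωB97M-V/def2-TZVP//B3LYP-D3(BJ)/def2-SVP in the gas phase came out 11.3 kcal/mol too low.

Next comes the geometry. The path runs in one stage, through a transition state with a single imaginary frequency of 429i cm-1. Take the oxygen-oxygen bond, where the stretch is easy to follow: the path opens with O4-O2 measuring 1.42 Å at the reactant end of the path and arrives at O4-O2 measuring 1.84 Å at the transition state. The forecast of 1.85 Å for O4-O2 came out 0.01 Å too long, which counts as a hit.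

What about the proton? Its bond to O4 opens with O4-H4 measuring 0.99 Å at the reactant end of the path and stands at O4-H4 measuring 1.01 Å at the transition state. The forecast of 1.04 Å for O4-H4 came out 0.03 Å too long, which counts as a hit.

Turn to the bonds still forming. C10-O4 at the transition state, 1.98 Å, is shorter than C1-O4, 2.19 Å, and the contact between the proton and the carbonyl oxygen shows H4-O7 measuring 1.63 Å at the transition state.

Lengths are one view of the structure, and electron counts are another. For those you need a definition: the charges are IAO charges and the bond orders are of Wiberg's kind, in the IAO basis, at B3LYP-D3(BJ)/def2-SVP. Look at the new bonds to the alkene: the bond order of C10-O4 at the transition state, 0.34, is larger than that of C1-O4, 0.25. Then look at the two bonds on O4 that break: the bond order of O4-O2 at the transition state, 0.51, is smaller than that of O4-H4, 0.71. Watch O2 for a moment, which opens as O2 with a charge of -0.16 e at the reactant end of the path and appears as O2 with a charge of -0.34 e at the transition state.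

What of the sequence along the path? Along the path C10-O4 changes before C1-O4, and along the path H4-O7 and O4-H4 change together. Along the path O4-H4 lags behind O4-O2. Which motions carry the imaginary mode? C10-O4 makes up 38% of the stretching of the several forming and breaking bonds in the imaginary mode, O4-O2 makes up 33% of the stretching of the several forming and breaking bonds in the imaginary mode, and O4-H4 makes up 0% of the stretching of the several forming and breaking bonds in the imaginary mode.

How far has each bond come? For the oxygen-oxygen bond, O4-O2 has covered 48% of the way to its product bond order at the transition state. On the alkene side, C10-O4 has covered 39% of the way to its product bond order, and C1-O4 has covered 26% of the way to its product bond order. Around the proton, H4-O7 has covered 15% of the way to its product bond order, and O4-H4 has covered 10% of the way to its product bond order. On average the several forming and breaking bonds stand at 27% of their change in bond order. The blind forecast that the transition state would be central does not hold: the transition state is early.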